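`C[C:1](N)([CH:9]=O)[C:7](C)(N)[CH3:4]`

The reactant has two adjacent saturated carbons, C1 and C7, and each of them bears one amino group. C1 also carries a methyl group and the formyl carbon C9, which holds a doubly bonded oxygen and a hydrogen. C7 carries two methyl groups, and one of these is the labelled carbon C4. C1 and C7 are joined by a single bond. C9 and C4 stand on opposite sides of that bond, and they are not bonded to each other. No ring is present in the reactant.

The reaction as drawn is `C[C:1](N)([CH:9]=O)[C:7](C)(N)[CH3:4]>>C/[C:1](N)=[C:7](\C)N.O=[CH:9][CH3:4]`.

One molecule goes in and two come out. In one product, a double bond joins C1 and C7, and each of these carbons still bears its amino group and one methyl group. In the other product, C9 keeps its oxygen and carries C4. One bond forms and two break: C4-C9 forms, while C1-C9 breaks and C7-C4 breaks. C1-C7 rises to a double bond. At the transition state the reacting atoms C1, C7, C4 and C9 form a ring of four atoms.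

From these structures one would expect a high barrier, since a saturated carbon would have to migrate within a four-centre arrangement. The forecaster expected the barrier to stay high despite help from the amino groups. The forecaster pictured the amino group on C7 pushing electron density into C7 as C4 departed. It reasoned that C4 would leave with carbanion-like character and add to the electrophilic carbon C9. The forecaster concluded that C1-C9 would become the weak link only once C4 was attached to C9. C4-C9 should therefore change before C1-C9 along the path. The path should run in two recognisable stages, with transfer of the methyl group coming first and loss of the fragment holding C9 coming second. The transition state should sit near the middle of the path.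

Energies and bonds can now be followed along the path. For the energies, unless something else is named, an energy here is an electronic energy at B3LYP-D3(BJ)/def2-SVP in the gas phase, and a barrier is counted from the minimum at the reactant end of the path. As for the bonds, charges are IAO charges and bond orders are Wiberg bond orders in the IAO basis.

Where on the path does the saddle point stand? The transition state comes at 34% of the stretch of the path in which the bonds change. The blind forecast that the transition state would be central holds: judged by how far the bond changes have come, the transition state is central.

Three distances deserve a look at that point: the new bond C4-C9 and the two breaking bonds C1-C9 and C7-C4. 34% into the stretch of the path in which the bonds change, the electronic energy at B3LYP-D3(BJ)/def2-SVP in the gas phase stands at 55.5 kcal/mol above the minimum at the reactant end of the path; C4-C9 is 2.09 Å long (bond order 0.47), C1-C9 is 1.57 Å long (0.87), C7-C4 is 2.41 Å long (0.24).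

How high is this saddle point? The calculation arrives at a 55.5 kcal/mol barrier in electronic energy above the minimum at the reactant end of the path at B3LYP-D3(BJ)/def2-SVP in the gas phase. Beside it stands a 62.2 kcal/mol barrier in electronic energy above the minimum at the reactant end of the path at ωB97M-V/def2-TZVP//B3LYP-D3(BJ)/def2-SVP in the gas phase. The blind forecast of 52.0 kcal/mol for the barrier in electronic energy above the minimum at the reactant end of the path at B3LYP-D3(BJ)/def2-SVP in the gas phase lies 3.5 kcal/mol under the calculated value.

How do the three bonds compare at the saddle point? At the transition state, C7-C4 is further along than C4-C9, and at the transition state, C4-C9 is further along than C1-C9.

Do the bonds change together or one after the other? The places to read are the midpoints of the three changes. C7-C4 reaches half of its change at 22% of the stretch of the path in which the bonds change, C4-C9 reaches half of its change at 35% of that stretch, and C1-C9 reaches half of its change at 74% of that stretch. Along the path C1-C9 lags behind C7-C4. For the new bond set against the bond to C1, the blind forecast that C4-C9 would change before C1-C9 along the path holds: along the path C1-C9 lags behind C4-C9. Concerning the shape of the whole path, the forecast that the path would run in two stages does not hold: along the path the bonds change in one stage.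

The close of the stretch remains to be read, with the same three bonds in view. 100% into the stretch of the path in which the bonds change, the electronic energy at B3LYP-D3(BJ)/def2-SVP in the gas phase stands at 16.1 kcal/mol above the minimum at the reactant end of the path; C4-C9 is 1.51 Å long (bond order 1.00), C1-C9 is 2.39 Å long (0.15), C7-C4 is 2.94 Å long (0.00). At 100% of that stretch the path is not yet at its end: the energy there lies 8.1 kcal/mol above the minimum at the product end of the path. The step has a reaction energy in electronic energy between the minima at the two ends of the path at B3LYP-D3(BJ)/def2-SVP in the gas phase that comes to 8.0 kcal/mol.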